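Question: for the shift of the formyl group in `[H]/N=C/C(C=O)ON` from carbon to nitrogen, giving `NO/C=C\NC=O`, how high is the barrier and what does the transition state look like?

The forecaster could see the two drawn structures, the list of bonds that change, and the method that was to be applied. It saw nothing of the energies, the geometry of the saddle point, the bond orders or the charges.

The drawn structures say this much. In the labelled reaction `[H]/[N:2]=[CH:5]/[CH:6](ON)[CH:8]=O>>NO/[CH:6]=[CH:5]\[NH:2][CH:8]=O` the nitrogen N2 is doubly bonded to C5. C5 is singly bonded to C6, and C6 carries the aminooxy group and the formyl carbon C8. Between reactant and product N2-C8 forms and C8-C6 breaks. C6-C5 rises to a double bond, and N2-C5 drops to a single bond. The reacting atoms N2, C5, C6 and C8 make up a ring of four atoms at the transition state.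

The forecaster reasoned that the lone pair on N2 could reach C8 directly, and it reasoned that the carbonyl oxygen should make C8 receptive to that attack. It thought that the oxygen of the aminooxy group would help C6 let go of the formyl group. The forecaster judged that the product should be the stabler side, which it thought would pull the transition state toward the reactant. Against that, it argued that C8-C6 would have to stretch a good deal before N2 could bind. The forecaster concluded that the transition state should be central. It expected the four-membered bridge to be costly, so it expected a barrier to suit. For the geometry, the forecaster expected a stretched C8-C6 and a forming N2-C8 that would be the shorter of the two.

Now the calculation, geometry before energy. The saddle point shows lengths of 1.66 Å for N2-C8 and 2.12 Å for C8-C6 at the transition state. On what the next numbers mean: the charges are IAO charges and the bond orders are of Wiberg's kind, in the IAO basis, at B3LYP-D3(BJ)/def2-SVP on the data set's geometries. The calculation gives a bond order of 0.67 for N2-C8 at the transition state and a bond order of 0.40 for C8-C6. The two bonds of the backbone show a bond order of 1.17 for C6-C5 and a bond order of 1.64 for N2-C5. On how far each has come: N2-C8 has made 57% of its change in bond order, and C8-C6 has made 59% of its change in bond order. The migrating carbon and its two partners appear as C8 with a charge of 0.28 e, C6 with a charge of -0.12 e and N2 with a charge of -0.28 e.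

For the energies, the level is B3LYP-D3/TZVP in the gas phase and the energies are given in electronic energy, unless something else is named; a barrier is counted from the reactant as the data set optimised it on its own. The energies are the RGD1 data set's own, at B3LYP-D3/TZVP; the set assigned the saddle point to this reaction with a trained classifier and reports no path followed from it at a DFT level; bond orders and charges are ours, at B3LYP-D3(BJ)/def2-SVP on the data set's geometries. The calculation gives a barrier of 52.0 kcal/mol in electronic energy at B3LYP-D3/TZVP in the gas phase (above the reactant as the data set optimised it on its own). For the balance of the two sides it gives a reaction energy of -22.9 kcal/mol in electronic energy at B3LYP-D3/TZVP in the gas phase (between the molecules of the two sides, each as the data set optimised it on its own). For the way back it gives a reverse barrier of 74.9 kcal/mol in electronic energy at B3LYP-D3/TZVP in the gas phase (above the product as the data set optimised it on its own).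

The verdicts follow, item by item. On the position of the saddle point: the blind forecast that the transition state would be central holds: the saddle point is central. On the breaking bond: the blind forecast of 2.05 Å for C8-C6 at the transition state came out 0.07 Å too short, which counts as a hit. On the forming bond: the forecast of 1.95 Å for N2-C8 came out 0.29 Å too long. On the height of the climb: the blind forecast of 38.0 kcal/mol for the barrier in electronic energy at B3LYP-D3/TZVP in the gas phase (above the reactant as the data set optimised it on its own) came out 14.0 kcal/mol too low.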